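A: Start from the drawing, `Cc1oc(N)[n:6][cH:5]1`. It is a five-membered ring holding one oxygen and one nitrogen. C5 carries H5 and is bonded directly to the ring nitrogen N6. On its other side C5 is joined to the carbon that bears the methyl group, and that carbon is joined to the ring oxygen. The amino group stands on the carbon between the oxygen and N6.

B: And the product?

A: `Cc1[o+]c(N)[nH:6][c-:5]1`. The former H5 now stands on N6, C5 is drawn with a negative formal charge, and the ring oxygen with a positive one. Two bonds are involved: C5-H5 breaks and N6-H5 forms. C5, N6 and H5 make a ring of three atoms at the transition state, and no second molecule takes part.

B: What would one expect from that alone?

A: The forecaster reasoned that H5 would have to hold on to both ring atoms at once, with poor overlap in the bent arrangement. It thought that the amino group could steady the positive charge somewhat. It also thought that the negative charge on C5 would be poorly supported, since C5 is not flanked by two heteroatoms. The methyl group was thought to work against that charge if anything. On the height, the forecaster concluded that such a shift should be very costly.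

B: And on the position and the sequence?

A: The forecaster expected the product to lie well above the reactant, so the transition state should come late. It pictured the carbon-hydrogen bond stretching first, and it expected the bond to nitrogen to reach bonding length only afterwards. It expected one smooth stage with no intermediate.

B: Then walk along the path. Conventions first.

A: For what follows, energies are given in electronic energy at B3LYP-D3(BJ)/def2-SVP in the gas phase, unless something else is named, and a barrier is counted from the minimum at the reactant end of the path. Also, charges are IAO charges and bond orders are Wiberg bond orders in the IAO basis.

B: Where does H5 stand between its two partners on the reactant side of the top?

A: The calculation gives a point there: at 29% of the stretch of the path in which the bonds change the electronic energy at B3LYP-D3(BJ)/def2-SVP in the gas phase is 78.5 kcal/mol above the minimum at the reactant end of the path, with N6-H5 at 1.35 Å (bond order 0.20), C5-H5 at 1.21 Å (0.69).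

B: How high is the top itself?

A: The calculation gives a barrier of 88.7 kcal/mol in electronic energy above the minimum at the reactant end of the path at B3LYP-D3(BJ)/def2-SVP in the gas phase. On the same geometry the second method gives a barrier of 88.1 kcal/mol in electronic energy above the minimum at the reactant end of the path at ωB97M-V/def2-TZVP//B3LYP-D3(BJ)/def2-SVP in the gas phase.

B: Against the estimate?

A: On the height, the blind forecast of 74.0 kcal/mol for the barrier in electronic energy above the minimum at the reactant end of the path at B3LYP-D3(BJ)/def2-SVP in the gas phase came out 14.7 kcal/mol too low.

B: Where on the stretch does that top lie?

A: By the calculation, the transition state lies at 55% of the stretch of the path in which the bonds change. On the position, the blind forecast that the transition state would be late does not hold: judged by how far the bond changes have come, the transition state is central.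

B: Now the product end. What remains between C5 and H5 there?

A: The calculation shows that at 99% of the stretch of the path in which the bonds change the electronic energy at B3LYP-D3(BJ)/def2-SVP in the gas phase is 71.5 kcal/mol above the minimum at the reactant end of the path, with N6-H5 at 1.03 Å (bond order 0.83), C5-H5 at 1.78 Å (0.04).

B: Does the path pause anywhere on the way?

A: On the shape, the blind forecast that the path would run in one stage holds: along the path the bonds change in one stage.

B: And the sequence of the two bonds?

A: The calculation places the two midpoints: C5-H5 reaches half of its change at 47% of the stretch of the path in which the bonds change, and N6-H5 reaches half of its change at 51% of that stretch. On the sequence, the blind forecast that C5-H5 would change before N6-H5 along the path stays open: the calculation does not settle it.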